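Notes on `CC(N)(C#N)[C:1](O)=[O:6].[H][H]>>CC(N)(C#N)[CH:1](O)[OH:6]`: C1-Ha forms, O6-Hb forms, Hb-Ha breaks, and C1-O6 drops to a single bond. The class of this step gathers steps that start from two molecules, drawn from a public data set and recomputed at one level, in each of which, as here, a carbon-hydrogen bond forms, a hydrogen-oxygen bond forms, a hydrogen-hydrogen bond breaks and a carbon-oxygen double bond becomes a single bond. The class takes in which changing bonds share an atom and leaves out all else in a structure; in size the members go up to 9 non-hydrogen atoms. Now the two molecules. One is dihydrogen: Hb and Ha joined by a single bond, and nothing else. The other is a small carboxylic acid. Its carboxyl carbon C1 has three neighbours as drawn: the doubly bonded oxygen O6, the oxygen of a hydroxyl group, and one carbon. That carbon carries a methyl group, an amino group and a cyano group, and no hydrogen. O6 is bonded to C1 alone. The dihydrogen adds across the carbon-oxygen double bond, in one step. Ha ends up on C1 and Hb on O6. At the saddle point C1, O6, Hb and Ha make up a ring of four atoms. What is new in the product: C1 bears a hydrogen and now holds two hydroxyl groups on the one carbon, and O6 is the oxygen of one of them. Measured from the separated molecules, the two barriers share one level, B3LYP-D3(BJ)/def2-SVP, which also gave geometries and harmonic frequencies; each gas counts as ideal, 1 atm, 298.15 K; in this class two molecules meet at the saddle point. From electronic to Gibbs free energy a barrier adds three changes: zero-point energy, thermal enthalpy, and entropy times minus the temperature. For this step the calculation gives 66.8 kcal/mol in electronic energy and 76.2 kcal/mol in free energy: its correction is +9.4 kcal/mol. Taken alone the entropy term amounts to +9.6 kcal/mol; joining two freely moving molecules into one unit at the saddle point trades translation and rotation for vibration. Among 44 steps of this class the correction runs from +8.0 kcal/mol to +10.2 kcal/mol in four cases of five, with +8.9 kcal/mol as its median; the step told here lies inside that range. An estimate for a further step of the class: its electronic barrier and 8.9 kcal/mol on top, give or take 1.3 kcal/mol; at least four counted steps in five bear that out. Applied here the rule yields 75.7 kcal/mol, the calculation 76.2 kcal/mol; that leaves 0.5 kcal/mol, which is inside the margin.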